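`CC(=O)OCc1ccc(-[n:1]2[n:9][n:2][c:3](C)[n:5]2)cc1`

Which bonds between N1, N9, N2, C3 and N5 have to be made and broken? Read them off the reaction as drawn: `CC(=O)OCc1ccc(-[n:1]2[n:9][n:2][c:3](C)[n:5]2)cc1>>CC(=O)OCc1ccc([N-:1][N+:5]#[C:3]C)cc1.[N:9]#[N:2]`. The step drawn here, read from left to right, is a loss of dinitrogen from a 2,5-disubstituted tetrazole to a nitrile imine.

Start with the reactant, `CC(=O)OCc1ccc(-[n:1]2[n:9][n:2][c:3](C)[n:5]2)cc1`. Its five-membered ring holds four nitrogens and one carbon, and you can walk round it in the order N1, N9, N2, C3, N5 and back to N1. What sits on those atoms? N1 carries a benzene ring and C3 carries a methyl group, while N9, N2 and N5 bear no substituent. On the benzene ring, at the position opposite N1, stands a methylene group bound to the oxygen of an acetate ester. That ester side chain is the same on both sides of the arrow.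

So where do you cut? Two bonds break, C3-N2 and N1-N9, and no bond forms between atoms that were apart in the reactant. These two cuts lift the pair N9 and N2 out of the ring as dinitrogen, `[N:9]#[N:2]`, with N9-N2 drawn as a triple bond. What is left of the ring? You now have the open chain N1, N5, C3 in `C[C:3]#[N+:5][N-:1]c1ccc(COC(C)=O)cc1`. Here C3-N5 is drawn as a triple bond, N1 bears the benzene ring and a formal negative charge, N5 bears a formal positive charge, and C3 keeps its methyl group.

Electronic energies in the gas phase, barriers from the minimum at the reactant end of the path; both levels on geometries from B3LYP-D3(BJ)/def2-SVP. The barrier of this step: 38.9 kcal/mol at B3LYP-D3(BJ)/def2-SVP; 46.5 kcal/mol at ωB97M-V/def2-TZVP; the move, +7.6 kcal/mol. Eight of ten of the 55 steps of its class computed alike show a move between +7.3 kcal/mol and +7.9 kcal/mol, with a median of +7.6 kcal/mol: this step lies inside that span. For a next step of this class computed alike: add the class's median to the barrier at B3LYP-D3(BJ)/def2-SVP and allow for 0.3 kcal/mol: in eight of ten or more of these steps the sum lay that near the barrier at ωB97M-V/def2-TZVP. For this step too the sum came within the allowance: 46.5 kcal/mol, 0.0 kcal/mol from its barrier at ωB97M-V/def2-TZVP; taken as it is, the barrier at B3LYP-D3(BJ)/def2-SVP misses that at ωB97M-V/def2-TZVP by 7.6 kcal/mol; this step is one of the 55 steps counted.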